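`C[N-:1][N+:7]#[C:5]C(F)(F)F.C[C:2]#[C:9]CO`

I start with the ring. Five atoms carry the whole change: N1, N7, C5, C9, C2. Three of them come from one partner, `C[N-:1][N+:7]#[C:5]C(F)(F)F`. There N1 bears a methyl group and the negative formal charge, N7 bears the positive one, and C5 holds the trifluoromethyl group. The other two come from the alkyne `C[C:2]#[C:9]CO`. C2 has a methyl group, C9 has the hydroxymethyl group.

Now I read the product, `C[n:1]1[n:7][c:5](C(F)(F)F)[c:9](CO)[c:2]1C`. It is a ring of five members as drawn. C5 is joined to C9. N1 is joined to C2. I commit to that: C5-C9 forms, N1-C2 forms. Two bonds form and none breaks. Inside the two partners the drawn triple bonds go. C5-N7 is triple in the reactant. C9-C2 is triple in the reactant. Neither is triple in the product ring. The whole event reads `C[N-:1][N+:7]#[C:5]C(F)(F)F.C[C:2]#[C:9]CO>>C[n:1]1[n:7][c:5](C(F)(F)F)[c:9](CO)[c:2]1C`.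

What is open? I write the questions down and answer none of them yet. How many stages does the path have? Where on it does the transition state lie? How far has each new bond come there? How high is the barrier?

I need two conventions in place. One: by bond order is meant the Wiberg bond order in the IAO basis. Two: energies are given in electronic energy at B3LYP-D3(BJ)/def2-SVP in the gas phase, unless something else is named, and a barrier is counted from the complex of the two partners.

I walk from the reactant end. I look at the two gaps that must close, from C5 to C9 and from N1 to C2. In the calculation, 3% into the stretch of the path in which the bonds change, the electronic energy at B3LYP-D3(BJ)/def2-SVP in the gas phase stands at 8.1 kcal/mol above the complex of the two partners; C5-C9 is 2.57 Å long (bond order 0.08), N1-C2 is 2.68 Å long (0.07).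

Next question: where is the top? According to the computed path, the transition state comes at 20% of the stretch of the path in which the bonds change. That point is worth a look of its own, with the same two gaps in view: 20% into the stretch of the path in which the bonds change, the electronic energy at B3LYP-D3(BJ)/def2-SVP in the gas phase stands at 10.1 kcal/mol above the complex of the two partners; C5-C9 is 2.34 Å long (bond order 0.21), N1-C2 is 2.48 Å long (0.17). How is this position to be judged? Judged by how far the bond changes have come, the transition state is early.

Now the two new bonds against each other. Which has come further at the top? The computed bond orders say that C5-C9 and N1-C2 are about equally far along at the transition state. I note where each one passes its midpoint. C5-C9 is half changed at 47% of the stretch of the path in which the bonds change. N1-C2 is half changed at 56% of that stretch.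

Is there any stop on the way, any second event? As for the shape, the path has a single stage.

Now the height. The path's own top gives a barrier of 10.1 kcal/mol in electronic energy above the complex of the two partners at B3LYP-D3(BJ)/def2-SVP in the gas phase. On the same geometries, the second method yields a barrier of 12.6 kcal/mol in electronic energy above the complex of the two partners at ωB97M-V/def2-TZVP//B3LYP-D3(BJ)/def2-SVP in the gas phase.

One more station, on the product side. I look again at the two new bonds and at the energy. The calculation finds that 76% into the stretch of the path in which the bonds change, the electronic energy at B3LYP-D3(BJ)/def2-SVP in the gas phase stands at 49.3 kcal/mol below the complex of the two partners; C5-C9 is 1.60 Å long (bond order 1.05), N1-C2 is 1.75 Å long (0.90).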